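How close did a forecast made from the structures alone come to the calculation for the step `CC(=O)c1cc(C)c[n:1]c1.C[C:3](=[O:9])[O:5][OH:2]>>CC(=O)c1cc(C)c[n+:1]([O-:2])c1.C[C:3]([OH:9])=[O:5]`?

Let us begin with what the forecaster had in front of it. The forecaster could see the structures and the bonds that change, but it could see no number of the calculation. What it had was the drawing. The step drawn here, read from left to right, is an oxidation of a pyridine at nitrogen to its N-oxide by a peracid. Partner A is `CC(=O)c1c[n:1]cc(C)c1`, which bears N1, and partner B is `C[C:3](=[O:9])[O:5][OH:2]`, which bears O2, C3, O5, H2 and O9.

Take the drawing slowly. In partner A, N1 stands in the pyridine ring, and an acetyl group and a methyl group sit on the two ring carbons meta to it. In partner B, a methyl group is attached to C3, C3 carries O9 by a double bond and O5 by a single bond, O5 is joined to O2, and O2 bears H2. Reading across the arrow, N1-O2 forms and H2-O9 forms, while O2-H2 breaks and O2-O5 breaks. On the right, nitrogen has a formal positive charge and O2 a formal negative charge, and the acid carries the former H2 on O9, with O5 as the double-bonded oxygen on C3.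

The forecaster reasoned that the lone pair on N1 would attack O2. It reasoned that the O2-O5 bond would break and that H2 would swing over to O9. The forecaster judged that the acetyl group would withdraw electron density and that the methyl group would give a weaker push the other way. The ring should then be somewhat less nucleophilic than plain pyridine, and its barrier should sit a little above the one plain pyridine would show. The forecaster concluded with one figure for the barrier in the gas phase.

The forecaster expected N1-O2 to be long at the transition state, since O2-O5 would be only partly broken by the time N1 had committed. The forecaster reasoned that H2 would stay largely on O2 and would reach O9 only by a long contact. The forecaster concluded that the transition state would be central, with a partly formed N1-O2 bond weighed against a stretched O2-O5 bond.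

Now we can turn to the calculation. Unless the sentence names something else, read every energy as electronic energy at PBE0-D3(BJ)/def2-SVP on geometries from B3LYP-D3(BJ)/def2-SVP in the gas phase and every barrier as measured from the separated molecules. Along the path the bonds change in one stage. The height of the climb is the place to start. Keeping the structures of the saddle point and of the minima on both sides as B3LYP-D3(BJ)/def2-SVP gave them, the barrier in electronic energy above the separated molecules in the gas phase is 12.7 kcal/mol at B3LYP-D3(BJ)/def2-SVP, 24.6 kcal/mol at M06-2X/6-311+G(d,p), 26.8 kcal/mol at M06-2X/def2-TZVP, 21.1 kcal/mol at ωB97X-D/def2-SVP and 16.2 kcal/mol at PBE0-D3(BJ)/def2-SVP. The blind forecast of 17.0 kcal/mol for the barrier in electronic energy above the separated molecules at PBE0-D3(BJ)/def2-SVP//B3LYP-D3(BJ)/def2-SVP in the gas phase was 0.8 kcal/mol too high, which counts as a hit. For the whole step, the calculation has a -26.7 kcal/mol reaction energy in electronic energy between the separate, relaxed molecules of the two sides at PBE0-D3(BJ)/def2-SVP//B3LYP-D3(BJ)/def2-SVP in the gas phase.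

Next, look at the saddle point bond by bond, beginning with the link between the two partners. The product structure has an N1-O2 distance of 1.29 Å at the product end of the path, and the saddle point has an N1-O2 distance of 1.81 Å at the transition state. The forecast of 1.95 Å for N1-O2 was 0.14 Å too long, which counts as a hit.

Now the contact between the hydrogen and the carbonyl oxygen. The same two structures give an H2-O9 distance of 1.01 Å at the product end of the path and an H2-O9 distance of 1.58 Å at the transition state. The forecast of 1.45 Å for H2-O9 was 0.13 Å too short.

The two bonds that break belong beside these. For the peroxide link, the optimised structures give an O2-O5 distance of 1.43 Å at the reactant end of the path and an O2-O5 distance of 1.90 Å at the transition state. The bond from O2 to its hydrogen comes with an O2-H2 distance of 1.01 Å at the reactant end of the path and an O2-H2 distance of 1.02 Å at the transition state.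

How much charge has moved between the partners? A word on terms first: by bond order is meant the Wiberg bond order in the IAO basis, by charge the IAO charge, at B3LYP-D3(BJ)/def2-SVP. Partner A has given up 0.44 e of charge at the transition state, and partner B has taken up 0.44 e of charge at the transition state. At the attacking atom, the calculation has -0.24 e on N1 at the reactant end of the path and -0.03 e on N1 at the transition state. The oxygen O5 carries -0.18 e on O5 at the reactant end of the path and -0.39 e on O5 at the transition state.

What does reaching the saddle point cost each partner? The electronic distortion energy of partner B at B3LYP-D3(BJ)/def2-SVP in the gas phase, 33.1 kcal/mol, is larger than that of partner A, 1.4 kcal/mol. Against that stands an electronic interaction energy of -21.7 kcal/mol between the two distorted partners at the transition state at B3LYP-D3(BJ)/def2-SVP in the gas phase.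

Last comes the question of how far each bond has travelled. N1-O2 has made 38% of its change in bond order at the transition state, and H2-O9 has made 26% of its change in bond order. O2-O5 has made 54% of its change in bond order, and O2-H2 has made 3% of its change in bond order. On average the four forming and breaking bonds stand at 30% of their change in bond order. The blind forecast that the transition state would be central does not hold: the transition state is early.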